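`C[C:3]#[N+:6][S-:5].c1coc([CH:2]=[O:1])n1`

A methyl group stands on C3 of `C[C:3]#[N+:6][S-:5]`, and an oxazole ring stands on C2 of `c1coc([CH:2]=[O:1])n1`, attached through the ring carbon that lies between its oxygen and its nitrogen. The two molecules join to give `C[C:3]1=[N:6][S:5][C@H:2](c2ncco2)[O:1]1`. The step drawn here, read from left to right, is a 1,3-dipolar cycloaddition of a nitrile sulfide to a carbonyl group.

What is each molecule? The nitrile sulfide is a chain of C3, N6 and S5, with a triple bond between C3 and N6, a formal positive charge on N6 and a formal negative charge on S5. The other partner is an aldehyde: C2 bears one hydrogen and a double bond to O1. The product is a single molecule with no formal charges.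

Which bonds are new? C3-O1 forms, and S5-C2 forms. The new ring of the product has five members: two carbons, one oxygen, one sulfur and one nitrogen.

Which bonds are gone? One of the three bonds between C3 and N6 is lost, and C3-N6 is drawn as a double bond in the product. The double bond O1-C2 drops to a single bond.

What does the drawing show at C2 on the product side? C2 is a stereocentre, drawn as one configuration, and it bears the hydrogen, the oxazole ring, O1 and S5.

The level is B3LYP-D3(BJ)/def2-SVP in the gas phase, for geometries and harmonic frequencies too; for both reaction energies the reactant side's energy is taken off the product side's: a difference between the separate, relaxed molecules of the two sides; throughout this class two molecules become one. In electronic energy the reaction energy is -32.5 kcal/mol, with zero-point energy -28.9 kcal/mol: this step's correction comes to +3.6 kcal/mol. Zero-point energy is what vibrations hold even at absolute zero; where two molecules join, part of their translation and rotation turns into new vibrations, which add to the product side's zero-point energy. Over all 22,029 computed steps in which two molecules become one, whatever their class, none larger than 28 non-hydrogen atoms, the corrections have their median at +4.5 kcal/mol; +3.4 kcal/mol to +5.6 kcal/mol holds four in five; where no class is known, add 4.5 kcal/mol to the electronic reaction energy and keep a margin of 1.1 kcal/mol. That margin comes from the classes counted, most of them cycloadditions, and holds less often outside them. The 63 steps counted for this class have their median correction at +3.7 kcal/mol, and four in five of the corrections lie between +3.1 kcal/mol and +4.6 kcal/mol; this step's own correction lies inside that range. With the class known, add 3.7 kcal/mol to a further step's electronic reaction energy to get the one with zero-point energy, with a margin of 0.9 kcal/mol, as far as that range reaches from the median; what the margin covers is the correction's spread, not the error of a reaction energy. Here the rule by the count of molecules yields -28.0 kcal/mol and the calculation -28.9 kcal/mol: a gap of 0.9 kcal/mol, inside that rule's margin of 1.1 kcal/mol. With the class's median instead, -32.5 kcal/mol plus 3.7 kcal/mol makes -28.8 kcal/mol, 0.1 kcal/mol away from the computed -28.9 kcal/mol, inside the class's margin of 0.9 kcal/mol; of the two the class's rule lands nearer. B3LYP-D3(BJ)/def2-SVP puts this step's electronic reaction energy too high: on the same geometries ωB97M-V/def2-TZVP gives -40.8 kcal/mol.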